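`C=[CH:7][CH:9](O)[CH:1](N)[NH:2]C`

Three bonds carry this step: N2-C7 forms, while C9-C7 breaks and C1-N2 breaks. In the reactant `C=[CH:7][CH:9](O)[CH:1](N)[NH:2]C` the chain runs from the vinyl carbon C7 to C9, which bears the hydroxyl group, then to C1, which bears the free amino group and the methylamino nitrogen N2. N2 and C7 stand at the two ends of this chain of four atoms, so joining them while cutting the two outer links of the chain divides the molecule into two fragments. C7 and N2 leave as the enamine `C=[CH:7][NH:2]C`. C1 and C9 stay joined, and C1-C9 rises to a double bond in `N/[CH:1]=[CH:9]/O`. At the saddle point the reacting atoms N2, C7, C9 and C1 form a ring of four atoms. The saddle point and the minima on both sides of it were optimised at B3LYP-D3(BJ)/def2-SVP in the gas phase; the other levels are single points on these structures. How high is the barrier of such an exchange of bonds, and what is the energy of the two fragments against the reactant? How does each number differ from one level to another? For what comes next, energies are given in electronic energy at B3LYP-D3(BJ)/def2-SVP in the gas phase, unless something else is named, and a barrier is counted from the minimum at the reactant end of the path. The optimised path has a barrier in electronic energy above the minimum at the reactant end of the path at B3LYP-D3(BJ)/def2-SVP in the gas phase that comes to 74.4 kcal/mol. Between its two ends the calculation finds a reaction energy of 9.5 kcal/mol in electronic energy between the minima at the two ends of the path at B3LYP-D3(BJ)/def2-SVP in the gas phase. What does the dispersion term contribute? Leaving it out gives a barrier in electronic energy above the minimum at the reactant end of the path at B3LYP/def2-SVP//B3LYP-D3(BJ)/def2-SVP in the gas phase that comes to 74.8 kcal/mol. Stated as a shift, at B3LYP-D3(BJ)/def2-SVP, in electronic energy, the D3(BJ) dispersion term moves the barrier, counted from the minimum at the reactant end of the path, by 0.4 kcal/mol, which counts as about the same. For the two fragments against the reactant this level has a reaction energy of 8.1 kcal/mol in electronic energy between the minima at the two ends of the path at B3LYP/def2-SVP//B3LYP-D3(BJ)/def2-SVP in the gas phase. The remaining level changes functional and basis set alike, and it yields a barrier in electronic energy above the minimum at the reactant end of the path at M06-2X/def2-TZVP//B3LYP-D3(BJ)/def2-SVP in the gas phase that comes to 78.5 kcal/mol. The corresponding single points lead to a reaction energy of 12.1 kcal/mol in electronic energy between the minima at the two ends of the path at M06-2X/def2-TZVP//B3LYP-D3(BJ)/def2-SVP in the gas phase. Against the level of the geometry, in electronic energy in the gas phase, the change from B3LYP-D3(BJ)/def2-SVP to M06-2X/def2-TZVP//B3LYP-D3(BJ)/def2-SVP raises the barrier, counted from the minimum at the reactant end of the path, by 4.1 kcal/mol.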